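I start with what is drawn. The azide is `FC(F)(F)c1ccc([N:5]=[N+:7]=[N-:1])cc1`. N5 carries the aryl ring, and that ring bears a trifluoromethyl group opposite the azide. N7 sits in the middle. N1 is the free end. The alkene is `COC[CH:3]=[CH2:8]`. C3 carries the methoxymethyl group. C8 is a plain methylene end.

Now the fork. Both ends of the azide must bond to the two alkene carbons, and the reacting atoms form a ring of five atoms at the transition state. On the path called substituted carbon at substituted nitrogen, N5-C3 forms and N1-C8 forms, giving `COC[C@@H:3]1[CH2:8][N:1]=[N:7][N:5]1c1ccc(C(F)(F)F)cc1`. On the path called substituted carbon at terminal nitrogen, N5-C8 forms and N1-C3 forms, giving `COC[C@H]1CN(c2ccc(C(F)(F)F)cc2)N=N1`. The same atoms take part. Only the pairing differs.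

What would one expect from the structures alone? The forecaster reasoned that the methoxymethyl group acts as a weak donor, so that the filled alkene orbital should have its bigger lobe on the unsubstituted carbon. It reasoned that the trifluoromethyl aryl group should make the azide the acceptor. The forecaster pictured the empty azide orbital as biggest on the terminal nitrogen. Matching big lobe with big lobe, the terminal nitrogen should pair with the methylene end, and the substituted carbon should then go to the aryl-bearing nitrogen. The forecaster expected that this path would have the lower barrier, and it thought the gap should be small since the substituent was judged to perturb the alkene only weakly.

I need energies now, and energies are given in electronic energy at ωB97M-V/def2-TZVP//B3LYP-D3(BJ)/def2-SVP in the gas phase, unless something else is named, and a barrier is counted from the separated molecules. On the order of the two barriers, the blind forecast that the substituted carbon at substituted nitrogen path would have the lower barrier holds: the barrier in electronic energy above the separated molecules at ωB97M-V/def2-TZVP//B3LYP-D3(BJ)/def2-SVP in the gas phase on the substituted carbon at terminal nitrogen path, 17.8 kcal/mol, is higher than that on the substituted carbon at substituted nitrogen path, 16.4 kcal/mol. The blind forecast of 1.5 kcal/mol for the gap by which the substituted carbon at substituted nitrogen path would lie below the other, both barriers taken in electronic energy above the separated molecules at ωB97M-V/def2-TZVP//B3LYP-D3(BJ)/def2-SVP in the gas phase, came out 0.1 kcal/mol too large, which counts as a hit.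

I commit to the comparison itself. In the calculation, the barrier in electronic energy above the separated molecules at ωB97M-V/def2-TZVP//B3LYP-D3(BJ)/def2-SVP in the gas phase of the substituted carbon at terminal nitrogen path lies 1.4 kcal/mol above that of the substituted carbon at substituted nitrogen path. Does the product side set the paths apart? Here the reaction energy in electronic energy between the separate, relaxed molecules of the two sides at ωB97M-V/def2-TZVP//B3LYP-D3(BJ)/def2-SVP in the gas phase on the substituted carbon at substituted nitrogen path, -33.0 kcal/mol, and that on the substituted carbon at terminal nitrogen path, -33.2 kcal/mol, are about the same.

Next I look into the two transition states. For what follows, bond orders are Wiberg bond orders in the IAO basis and charges are IAO charges, at B3LYP-D3(BJ)/def2-SVP. How far have the new bonds come? The computed answer is that the transition state is early in both paths, and the mean share of their change in bond order that the two forming bonds have made at the transition state of the substituted carbon at substituted nitrogen path, 35%, and that at the transition state of the substituted carbon at terminal nitrogen path, 34%, are about the same. How evenly do the changes run? On that question, the synchronicity at the transition state of the substituted carbon at substituted nitrogen path, 0.87, is smaller than that at the transition state of the substituted carbon at terminal nitrogen path, 0.95. Then the aryl-bearing nitrogen: the charge on N5 at the transition state of the substituted carbon at terminal nitrogen path, -0.17 e, is more positive than that at the transition state of the substituted carbon at substituted nitrogen path, -0.20 e. The carbons come next. One saddle point has a charge of -0.09 e on C3 at the transition state of the substituted carbon at substituted nitrogen path and a charge of -0.28 e on C8. The other has a charge of -0.14 e on C3 at the transition state of the substituted carbon at terminal nitrogen path and a charge of -0.24 e on C8.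

I also check the level of the geometries, where the barrier in electronic energy above the separated molecules at B3LYP-D3(BJ)/def2-SVP in the gas phase on the substituted carbon at terminal nitrogen path, 11.7 kcal/mol, is higher than that on the substituted carbon at substituted nitrogen path, 10.0 kcal/mol.

My last step is the ruling on the fork: the substituted carbon at substituted nitrogen path is favoured over the substituted carbon at terminal nitrogen path, of the paths computed.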